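Which bonds are new on the product side of this step, which are gone, and between which atoms? In `C1C[N+:8]([O-:4])=[CH:1]C1.c1ccc([C:3](c2ccccc2)=[S:9])cc1>>c1ccc([C:3]2(c3ccccc3)[O:4][N:8]3CCC[C@@H:1]3[S:9]2)cc1`, a negatively charged oxygen, O4, sits on the positively charged ring nitrogen N8, which is doubly bonded to the ring carbon C1, while two phenyl groups sit on C3, the carbon of the carbon-sulfur double bond. The step drawn here, read from left to right, is a 1,3-dipolar cycloaddition of a nitrone to a thiocarbonyl group. The other way round in which these two partners could join is not computed here, so this calculation says nothing on which way round is preferred. One reactant, `[O-:4][N+:8]1=[CH:1]CCC1`, is the nitrone: a five-membered ring of N8, C1 and three methylene carbons, with O4 outside the ring on N8. The other, `[S:9]=[C:3](c1ccccc1)c1ccccc1`, is the thiocarbonyl partner, whose S9 is a terminal atom bound to C3 alone. The one product, `c1ccc([C:3]2(c3ccccc3)[O:4][N:8]3CCC[C@@H:1]3[S:9]2)cc1`, holds all the atoms of both reactants in a single molecule with no formal charges. Two bonds form in the step: C1-S9 and O4-C3. Each joins an atom of the nitrone to an atom of the thiocarbonyl partner. C1-N8 drops to a single bond, and S9-C3 drops to a single bond as well. What is gone from the drawing are these two double bonds and the two formal charges, the positive one on N8 and the negative one on O4. A new five-membered ring closes through C3, O4, N8, C1 and S9, and it shares the bond between N8 and C1 with the ring of the nitrone. C1, which takes on S9, is drawn in the product as a stereocentre of one configuration. The level is B3LYP-D3(BJ)/def2-SVP in the gas phase, for geometries and harmonic frequencies too; a reaction energy here is the product side's energy less the reactant side's, taken between the separate, relaxed molecules of the two sides; the class is one in which two molecules become one. For this step the calculation gives a reaction energy of -19.5 kcal/mol in electronic energy and of -17.1 kcal/mol with zero-point energy: its correction is +2.4 kcal/mol. Zero-point energy is what vibrations hold even at absolute zero; where two molecules join, part of their translation and rotation turns into new vibrations, which add to the product side's zero-point energy. Taking every class together, over 22,029 computed steps in which two molecules become one, none larger than 28 non-hydrogen atoms, the median correction is +4.5 kcal/mol, four in five from +3.4 kcal/mol to +5.6 kcal/mol; where no class is known, add 4.5 kcal/mol to the electronic reaction energy and keep a margin of 1.1 kcal/mol. That margin comes from the classes counted, most of them cycloadditions, and holds less often outside them. For the 40 steps counted in this class alone the correction has a median of +3.5 kcal/mol and spans +2.9 kcal/mol to +4.0 kcal/mol in four cases of five; the step told here stands under that range. With the class known, add 3.5 kcal/mol to a further step's electronic reaction energy to get the one with zero-point energy, with a margin of 0.6 kcal/mol, that range's farthest reach from its median; such a margin covers the correction alone and says nothing of how accurate either reaction energy is. For this step the count of molecules alone leads to -15.0 kcal/mol, the calculation to -17.1 kcal/mol: a gap of 2.1 kcal/mol, outside the count's margin of 1.1 kcal/mol. By the class's median, -19.5 kcal/mol plus 3.5 kcal/mol, the estimate for this step is -16.0 kcal/mol: a gap of 1.1 kcal/mol to the computed -17.1 kcal/mol, outside the class's margin of 0.6 kcal/mol; of the two the class's rule lands nearer.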